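In the reactant `C=C[N:1](O)[O:9][CH:7]=C` the nitrogen N1 carries three substituents: a vinyl group, a hydroxyl group and the oxygen O9. O9 in turn is bonded to C7, the inner carbon of a second vinyl group. In the product `C=C[N+:1](O)([O-:9])[CH:7]=C` that second vinyl group sits on nitrogen, which now has four substituents and a formal positive charge, while O9 keeps only its link to N1 and bears the formal negative charge. Read as drawn, N1-C7 forms and C7-O9 breaks. N1 and O9 remain joined throughout, so the three reacting atoms close a ring of three atoms at the transition state.

From the structures alone, the forecaster reasoned that a migration through so small a ring should be costly. It reasoned further that the lone pair on nitrogen would be a poor nucleophile, since it could be shared with the neighbouring vinyl group and is flanked by two oxygens. The forecaster thought that a charge-separated product would offer little thermodynamic pull, so the barrier was expected to stay high. On the sequence, the forecaster judged the carbon-oxygen bond to be the weaker partner and mistakenly expected positive character on the migrating carbon to be spread into its own double bond, although the empty orbital of a vinyl cation lies at right angles to the π bond. The new bond to nitrogen, it reasoned, could form only once that carbon had moved away from oxygen, so the bond to oxygen should change before the bond to nitrogen. The forecaster pictured a bridged structure with balanced partial bonds and expected a central transition state. It thought that no intermediate would interrupt the path, which should therefore run in one stage.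

Two conventions are needed to follow the computed path: barriers are counted from the minimum at the reactant end of the path; unless something else is named they are given in electronic energy, in the gas phase, at B3LYP-D3(BJ)/def2-SVP, and the bond orders are of Wiberg's kind, in the IAO basis.

What to look at near the reactant end is the distance between the migrating carbon and nitrogen, set against the state of the bond to oxygen: 24% into the stretch of the path in which the bonds change, the electronic energy at B3LYP-D3(BJ)/def2-SVP in the gas phase stands at 20.8 kcal/mol above the minimum at the reactant end of the path; N1-C7 is 2.02 Å long (bond order 0.09), C7-O9 is 1.40 Å long (0.96).

The next question is how high the energy goes and where the top lies. At the level of the geometry the calculation gives a barrier of 50.3 kcal/mol in electronic energy above the minimum at the reactant end of the path at B3LYP-D3(BJ)/def2-SVP in the gas phase; a single-point evaluation on the same geometries yields a barrier of 49.4 kcal/mol in electronic energy above the minimum at the reactant end of the path at ωB97M-V/def2-TZVP//B3LYP-D3(BJ)/def2-SVP in the gas phase. On the height, the blind forecast of 34.0 kcal/mol for the barrier in electronic energy above the minimum at the reactant end of the path at B3LYP-D3(BJ)/def2-SVP in the gas phase was 16.3 kcal/mol too low. As for the location of the top, the transition state comes at 79% of the stretch of the path in which the bonds change. The blind forecast that the transition state would be central does not hold: judged by how far the bond changes have come, the transition state is late.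

How do the two bonds share the stretch between them? In the computed bond orders, N1-C7 is half changed at 59% of the stretch of the path in which the bonds change, whereas C7-O9 is half changed at 77% of that stretch. Regarding their sequence: the blind forecast that C7-O9 would change before N1-C7 along the path does not hold: along the path C7-O9 lags behind N1-C7.

Beyond the top, the bond to oxygen is the one to watch, alongside the energy on the product side: 96% into the stretch of the path in which the bonds change, the electronic energy at B3LYP-D3(BJ)/def2-SVP in the gas phase stands at 42.9 kcal/mol above the minimum at the reactant end of the path; N1-C7 is 1.46 Å long (bond order 0.90), C7-O9 is 1.90 Å long (0.21).

There remains the overall form of the profile, and here the blind forecast that the path would run in one stage holds: the path runs in one stage.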